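How high is the barrier for joining these two molecules, and how far does that number differ from one level of theory to another?

Start with what the drawings show. In `CC[C:4](C)=[C:5]=O`, C4 carries an ethyl group and a methyl group and is double-bonded to C5, which carries the oxygen. In `O=[C:8]=[CH:7]Br`, C8 carries the oxygen and is double-bonded to C7, which carries a bromine atom and a hydrogen. Now look at `CC[C@:4]1(C)[C:5](=O)[C@@H:7](Br)[C:8]1=O`. C4-C8 and C5-C7 are the new bonds, C4-C5 drops to a single bond, and C7-C8 drops to a single bond. The drawn product holds a ring of four carbon atoms with two carbonyl groups across from each other. The step drawn here, read from left to right, is a [2+2] cycloaddition of two ketenes to a cyclobutane-1,3-dione.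

The saddle point and the minima on both sides were optimised at B3LYP-D3(BJ)/def2-SVP, in the gas phase. Each other level you will meet here is a single point on those geometries. So there are two open questions. How high is the saddle point at the geometry's own level? And how far do the barrier and the reaction energy differ at the others?

Unless something else is named, an energy here is an electronic energy at B3LYP-D3(BJ)/def2-SVP in the gas phase, and a barrier is counted from the separated molecules. For this pair, the calculation arrives at a barrier in electronic energy above the separated molecules at B3LYP-D3(BJ)/def2-SVP in the gas phase that comes to 5.7 kcal/mol. The step as drawn carries a reaction energy in electronic energy between the separate, relaxed molecules of the two sides at B3LYP-D3(BJ)/def2-SVP in the gas phase that comes to -34.3 kcal/mol.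

Take the three other levels whose names begin like that of the geometry's level, then the two with another functional. What does the saddle point cost at the next level? The two molecules face a barrier in electronic energy above the separated molecules at B3LYP/def2-SVP//B3LYP-D3(BJ)/def2-SVP in the gas phase that comes to 12.6 kcal/mol. For the step as a whole there is a reaction energy in electronic energy between the separate, relaxed molecules of the two sides at B3LYP/def2-SVP//B3LYP-D3(BJ)/def2-SVP in the gas phase that comes to -26.9 kcal/mol. Going from B3LYP-D3(BJ)/def2-SVP to B3LYP/def2-SVP//B3LYP-D3(BJ)/def2-SVP, in electronic energy in the gas phase, raises the barrier, counted from the separated molecules, by 7.0 kcal/mol.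

And with a different basis set? Here the pair faces a barrier in electronic energy above the separated molecules at B3LYP/6-31G(d)//B3LYP-D3(BJ)/def2-SVP in the gas phase that comes to 11.1 kcal/mol. The ring closure carries a reaction energy in electronic energy between the separate, relaxed molecules of the two sides at B3LYP/6-31G(d)//B3LYP-D3(BJ)/def2-SVP in the gas phase that comes to -28.9 kcal/mol. Going from B3LYP-D3(BJ)/def2-SVP to B3LYP/6-31G(d)//B3LYP-D3(BJ)/def2-SVP, in electronic energy in the gas phase, raises the barrier, counted from the separated molecules, by 5.4 kcal/mol.

The third of these levels changes the basis set of the geometry's own level. Its single point comes out as a barrier in electronic energy above the separated molecules at B3LYP-D3(BJ)/def2-TZVP//B3LYP-D3(BJ)/def2-SVP in the gas phase that comes to 8.5 kcal/mol. Beside it stands a reaction energy in electronic energy between the separate, relaxed molecules of the two sides at B3LYP-D3(BJ)/def2-TZVP//B3LYP-D3(BJ)/def2-SVP in the gas phase that comes to -28.1 kcal/mol. Going from B3LYP-D3(BJ)/def2-SVP to B3LYP-D3(BJ)/def2-TZVP//B3LYP-D3(BJ)/def2-SVP, in electronic energy in the gas phase, raises the barrier, counted from the separated molecules, by 2.8 kcal/mol.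

What do the two remaining functionals give? The saddle point has a barrier in electronic energy above the separated molecules at M06-2X/def2-TZVP//B3LYP-D3(BJ)/def2-SVP in the gas phase that comes to 10.1 kcal/mol. The step has a reaction energy in electronic energy between the separate, relaxed molecules of the two sides at M06-2X/def2-TZVP//B3LYP-D3(BJ)/def2-SVP in the gas phase that comes to -30.6 kcal/mol. Going from B3LYP-D3(BJ)/def2-SVP to M06-2X/def2-TZVP//B3LYP-D3(BJ)/def2-SVP, in electronic energy in the gas phase, raises the barrier, counted from the separated molecules, by 4.4 kcal/mol.

That leaves one level. The calculation ends with a barrier in electronic energy above the separated molecules at ωB97X-D/def2-SVP//B3LYP-D3(BJ)/def2-SVP in the gas phase that comes to 7.5 kcal/mol. The two sides are separated by a reaction energy in electronic energy between the separate, relaxed molecules of the two sides at ωB97X-D/def2-SVP//B3LYP-D3(BJ)/def2-SVP in the gas phase that comes to -39.8 kcal/mol. Going from B3LYP-D3(BJ)/def2-SVP to ωB97X-D/def2-SVP//B3LYP-D3(BJ)/def2-SVP, in electronic energy in the gas phase, raises the barrier, counted from the separated molecules, by 1.8 kcal/mol.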